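In `O=[C:6]=[CH:9]Br.CC(C)OC[CH:2]=[O:8]>>CC(C)OC[C@H:2]1[C@H:9](Br)[C:6](=O)[O:8]1` two bonds have to be made, C9-C2 and C6-O8, and C9-C6 and C2-O8 each drop to a single bond; no bond breaks outright. As drawn, from left to right, this step is a [2+2] cycloaddition of a ketene with a carbonyl compound to a beta-lactone.

The ketene partner is `O=[C:6]=[CH:9]Br`, bromoketene. C6 is its central carbon, holding the terminal oxygen by one double bond and C9 by another. C9 carries one bromine and one hydrogen. The other partner is `CC(C)OC[CH:2]=[O:8]`, an aldehyde. C2 is its carbonyl carbon, double-bonded to O8, with one hydrogen on it and a methylene group as its remaining neighbour. That methylene group leads through an ether oxygen to an isopropyl group, and none of the bonds in this side chain changes in the step. Neither partner carries a formal charge, and neither does the product.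

The pairing is crosswise: the bromine-bearing carbon C9 joins the aldehyde carbon C2, and the aldehyde oxygen O8 joins the central ketene carbon C6.

What is new in `CC(C)OC[C@H:2]1[C@H:9](Br)[C:6](=O)[O:8]1` is a four-membered ring made of C2, C9, C6 and O8. C6 is now the lactone carbonyl carbon, keeping its terminal oxygen as a double bond and bonded to the ring oxygen O8. C9 bears bromine and hydrogen, and C2 bears hydrogen and the side chain. C2 and C9 are both stereocentres, each drawn with a defined configuration.

Gas phase, electronic energies, barriers from the separated molecules; the geometries come from B3LYP-D3(BJ)/def2-SVP. -6.3 kcal/mol: by so much this step's barrier moves from B3LYP/def2-SVP, 19.0 kcal/mol, to B3LYP-D3(BJ)/def2-SVP, 12.7 kcal/mol. Among the 357 steps of its class computed alike the median move is -5.8 kcal/mol; between -7.6 kcal/mol and -4.4 kcal/mol lie eight of ten: this step lies inside that span. A next step of this class computed alike: its barrier at B3LYP/def2-SVP plus the class's median, give or take 1.8 kcal/mol, is what to expect at B3LYP-D3(BJ)/def2-SVP: it held in eight of ten or more of these steps. Tried on this step: 13.2 kcal/mol expected, 12.7 kcal/mol found at B3LYP-D3(BJ)/def2-SVP: off by 0.5 kcal/mol, inside the allowance.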